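`CC(C)(C)/[N:4]=[C:9](\C)[N-:7][N+:5]#[C:6]C`

One bond has to be made, C6-N4, and none broken outright, in `CC(C)(C)/[N:4]=[C:9](\C)[N-:7][N+:5]#[C:6]C>>CC(C)(C)[n:4]1[c:6](C)[n:5][n:7][c:9]1C`. As drawn, from left to right, this step is a ring closure of an N-imidoyl nitrile imine to a 4H-1,2,4-triazole. The reactant is an open chain bearing two formal charges. Carbon C6 carries a methyl group and is triply bonded to N5, the positive centre, which is joined to N7, the negative centre. N7 is singly bonded to C9, which carries a second methyl group and is doubly bonded to the imine nitrogen N4. N4 bears a tert-butyl group. The new bond links N4 to C6, the two ends of this five-atom chain. C6-N5, triple in the reactant, is double in the product. N7-C9 rises to a double bond, and C9-N4 drops to a single bond. The product is a neutral five-membered ring of N4, C6, N5, N7 and C9, in which N4 is now bonded to C6, C9 and the tert-butyl carbon, and the two formal charges are gone. Measured from the reactant at its lowest located minimum, the two barriers share one level, B3LYP-D3(BJ)/def2-SVP in the gas phase, which also gave geometries and harmonic frequencies; in this class one molecule passes through the saddle point. No vibration is ever at rest; what all of them keep at absolute zero is the zero-point energy, and its change enters the barrier. A correction of -0.3 kcal/mol leads from this step's barrier of 3.9 kcal/mol in electronic energy to 3.6 kcal/mol with zero-point energy. 33 steps counted for the class: a median correction of -0.5 kcal/mol, four in five between -0.7 kcal/mol and -0.4 kcal/mol; this step's correction lies over that range. With only the electronic barrier of a further step in hand: take off 0.5 kcal/mol, keep 0.2 kcal/mol as margin; at least four of five counted steps lay inside. Applied here the rule yields 3.4 kcal/mol, the calculation 3.6 kcal/mol; that leaves 0.2 kcal/mol, which is inside the margin; the margin is the greater distance from the median to an end of the range, so a step past the end nearer the median may still fall inside it.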